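Take the reaction as drawn, and look at the groups on and next to the reacting atoms: `FC(F)(F)[C:3]#[N+:8][S-:9].C[C:5](c1ncco1)=[O:4]>>C[C@:5]1(c2ncco2)[S:9][N:8]=[C:3](C(F)(F)F)[O:4]1`. The step drawn here, read from left to right, is a 1,3-dipolar cycloaddition of a nitrile sulfide to a carbonyl group.

Start on the left, with the nitrile sulfide. You see C3 carrying a trifluoromethyl group and triple-bonded to N8. N8 has a formal positive charge, and S9, the terminal atom, has a formal negative charge. What is its partner? A methyl ketone, with O4 double-bonded to the carbonyl carbon C5. Besides O4, C5 carries a methyl group and an oxazole ring. That ring is attached through its carbon between the ring nitrogen and the ring oxygen.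

Now the right-hand side. What do you find there? One molecule, with a new five-membered ring made of two carbons, one nitrogen, one oxygen and one sulfur. Which bonds are new? There are two. C3-O4 forms between the nitrile carbon and the carbonyl oxygen, and S9-C5 forms between the terminal sulfur and the carbonyl carbon. Which bonds are gone? No pair of atoms loses its connection. O4-C5 drops to a single bond, and C3-N8, triple on the left, is drawn double on the right. The product carries no formal charges. And what sits at C5 now? Four different groups: the methyl group, the oxazole ring, O4 and S9, with one definite configuration drawn at this centre.

A reaction energy is the difference between the separate, relaxed molecules of the two sides; the comparison is of electronic energies in the gas phase; one set of geometries, optimised at B3LYP-D3(BJ)/def2-SVP, serves both levels. At B3LYP-D3(BJ)/def2-SVP this step's reaction energy is -35.0 kcal/mol; at ωB97M-V/def2-TZVP it is -44.4 kcal/mol, a shift of -9.4 kcal/mol. Within the class, over 63 counted steps, the same change of level shifts the reaction energy by -8.3 kcal/mol in the median, by -10.0 kcal/mol to -6.9 kcal/mol in eight of ten; this step, one of those counted, lies inside that span. Given a further step of the class, the reaction energy at ωB97M-V/def2-TZVP is estimated as the one at B3LYP-D3(BJ)/def2-SVP less 8.3 kcal/mol, allowing 1.7 kcal/mol (how far that span reaches from its median); what the margin covers is the shift's spread among the counted steps, not the error of either level. Worked on this step, -35.0 kcal/mol less 8.3 kcal/mol makes -43.3 kcal/mol; at ωB97M-V/def2-TZVP the calculation gives -44.4 kcal/mol, a gap of 1.1 kcal/mol, inside the margin.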